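`C[N:9]1[CH2:7][CH2:8][C:2]1=O`

On the left a methyl group sits on N9, a carbonyl oxygen sits on C2, and C7 and C8 are bare methylene carbons with two hydrogens each: `C[N:9]1[CH2:7][CH2:8][C:2]1=O>>C[N:9]=[C:2]=O.[CH2:7]=[CH2:8]`. The step drawn here, read from left to right, is a [2+2] cycloreversion of a beta-lactam to an alkene and an isocyanate.

Notes on the reactant, `C[N:9]1[CH2:7][CH2:8][C:2]1=O`. Its ring as drawn has four atoms, running N9, C7, C8, C2 and back to N9. N9 has three neighbours: the methyl carbon, C7 and C2. C2 also has three: N9, C8 and the carbonyl oxygen. C7 is bonded to N9 and C8, and C8 is bonded to C7 and C2. Neither methylene carbon carries a substituent, and the methyl group is the one carbon outside the ring. Nothing in the drawing has a formal charge.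

Now the changes. Two bonds break, C8-C2 and C7-N9, and they are opposite edges of the ring. C8-C2 joins a methylene carbon to the carbonyl carbon, while C7-N9 joins the other methylene carbon to the nitrogen. The remaining two ring bonds stay in place: C8-C7 rises to a double bond, and N9-C2 rises to a double bond. No hydrogen changes its atom.

The right side holds two separate molecules, `C[N:9]=[C:2]=O` and `[CH2:7]=[CH2:8]`. In the isocyanate, C2 now bears two double bonds, one to N9 and one to oxygen, and N9 bears the methyl group and no ring. In the alkene, C7 and C8 are two methylene ends joined by the new double bond.

Barriers from the reactant at its lowest located minimum, in electronic energy, in the gas phase, on geometries optimised at B3LYP-D3(BJ)/def2-SVP. At B3LYP-D3(BJ)/def2-SVP this step's barrier is 59.0 kcal/mol, at ωB97M-V/def2-TZVP 60.7 kcal/mol: a move by +1.7 kcal/mol. Over 43 steps of the class, computed alike, that change has a median of +2.3 kcal/mol; its middle eight tenths run from +1.7 kcal/mol to +4.7 kcal/mol: this step lies at the lower edge of that span. What to allow for on a next step of this class computed alike: 2.4 kcal/mol around the barrier at B3LYP-D3(BJ)/def2-SVP with the class's median added, as in eight of ten or more of these steps. For this step too the sum came within the allowance: 61.3 kcal/mol, 0.6 kcal/mol from its barrier at ωB97M-V/def2-TZVP; without the median added the miss is 1.7 kcal/mol; this step is one of the 43 steps counted.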